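We start with the groups around the reacting atoms in `CC(C)[C@@H:3]([CH:2]=[CH2:6])[O:5][C:9](C(Cl)(Cl)Cl)=[NH:1]>>CC(C)/[CH:3]=[CH:2]/[CH2:6][NH:1][C:9](C(Cl)(Cl)Cl)=[O:5]`. On the left of the board, C3 carries the isopropyl group and is bonded to O5 and to C2, and C2 is double-bonded to the terminal carbon C6. O5 leads on to C9, which bears the trichloromethyl group and a double bond to N1, and N1 carries a hydrogen. On the right, C3 and C2 share the double bond, C6 is a methylene group joined to N1, and C9 holds O5 as a carbonyl oxygen.

As drawn, from left to right, this step is a [3,3]-sigmatropic rearrangement of an allylic imidate to an amide (the Overman type).

Reading the two sides against each other, we see that N1-C6 forms and O5-C3 breaks. C3-C2 rises to a double bond and C2-C6 drops to a single bond. C9-O5 rises to a double bond and N1-C9 drops to a single bond. In the calculation, N1, C9, O5, C3, C2 and C6 form a ring of six atoms at the transition state, and its shape is a chair.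

What should we expect from these structures? The forecaster reasoned that both bond changes would pass through a single transition state, so the path should run in one stage. The forecaster expected O5-C3 to change first, because C3 could carry partial positive charge beside the isopropyl group. It reasoned that the imidate oxygen would be a good leaving partner. The forecaster judged that a strongly exothermic reaction should reach its transition state early on the path. The forecaster argued that the trichloromethyl group would stabilise a polarised transition state and lower the barrier.

Now we walk the path from the left of the board to the right, and we fix our terms. Unless the sentence names something else, read every energy as electronic energy at B3LYP-D3(BJ)/def2-SVP in the gas phase and every barrier as measured from the minimum at the reactant end of the path. The charges are IAO charges and the bond orders are of Wiberg's kind, in the IAO basis.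

We keep our eyes on N1-C6 and O5-C3: at 3% of the stretch of the path in which the bonds change, the electronic energy at B3LYP-D3(BJ)/def2-SVP in the gas phase is 16.3 kcal/mol above the minimum at the reactant end of the path, with N1-C6 at 2.61 Å (bond order 0.04), O5-C3 at 1.55 Å (0.79).

Where does the transition state lie? The transition state lies at 41% of the stretch of the path in which the bonds change.

How high is that saddle point? The calculation gives a 34.1 kcal/mol barrier in electronic energy above the minimum at the reactant end of the path at ωB97M-V/def2-TZVP//B3LYP-D3(BJ)/def2-SVP in the gas phase. We also find a 27.8 kcal/mol barrier in electronic energy above the minimum at the reactant end of the path at B3LYP-D3(BJ)/def2-SVP in the gas phase. The blind forecast of 28.0 kcal/mol for the barrier in electronic energy above the minimum at the reactant end of the path at B3LYP-D3(BJ)/def2-SVP in the gas phase was 0.2 kcal/mol too high, which counts as a hit.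

How far have the bonds come at that saddle point? The blind forecast that the transition state would be early does not hold: judged by how far the bond changes have come at the transition state, 44% on average (under 40% early, over 60% late), the transition state is central; the per cent of the stretch says where it lies on the way, which is another measure.

Do the two bonds change together or one after the other? The blind forecast that O5-C3 would change before N1-C6 along the path holds: along the path N1-C6 lags behind O5-C3. O5-C3 has made half of its change by 33% of the stretch of the path in which the bonds change, and N1-C6 has made half of its change by 57% of that stretch.

On the shape of the path as a whole, the blind forecast that the path would run in one stage holds: along the path the bonds change in one stage.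

Now we return to N1-C6 and O5-C3 on the other side of the saddle point: at 74% of the stretch of the path in which the bonds change, the electronic energy at B3LYP-D3(BJ)/def2-SVP in the gas phase is 15.9 kcal/mol above the minimum at the reactant end of the path, with N1-C6 at 1.79 Å (bond order 0.73), O5-C3 at 2.29 Å (0.08). From the point at 74% of that stretch the energy has 34.9 kcal/mol yet to fall to the minimum at the product end of the path. The step as drawn comes to a -19.0 kcal/mol reaction energy in electronic energy between the minima at the two ends of the path at B3LYP-D3(BJ)/def2-SVP in the gas phase.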